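Which bonds change when this diazo compound meets this nitrile, and how high is the barrier of the step?

Start with the drawing, and with what sits on the reacting atoms: `[CH2:9]=[N+:6]=[N-:4].Clc1cccc([C:3]#[N:1])c1>>Clc1cccc([C:3]2=[N:1][N:4]=[N:6][CH2:9]2)c1`. As drawn, from left to right, this step is a 1,3-dipolar cycloaddition of a diazo compound to a nitrile.

The diazo compound, `[CH2:9]=[N+:6]=[N-:4]`, is a chain of three heavy atoms. C9 is a methylene end, bearing two hydrogens and bonded to N6. N6 stands in the middle of the chain and bears the formal plus charge. N4 stands at the other end, bears the formal minus charge and has no substituent.

The nitrile, `Clc1cccc([C:3]#[N:1])c1`, has its cyano group on a benzene ring. C3 carries that ring, and N1 is bonded to C3 by a triple bond and has no other neighbour. The ring also bears a chlorine, meta to the ring carbon that holds the cyano group, with one ring carbon lying between the two. Nothing at the chlorine or in the benzene ring changes as drawn.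

Now the changes. Two bonds form, each joining one end of the chain to one end of the cyano group: C9-C3 links the methylene carbon to the nitrile carbon, and N4-N1 links the terminal nitrogen to the nitrile nitrogen. C9-N6 drops to a single bond. C3-N1 drops from a triple to a double bond. N6-N4 is drawn double on both sides of the arrow. In the product, a new ring of five atoms holds C3, N1, N4, N6 and C9; C3 keeps its aryl ring, C9 keeps its two hydrogens, and N6 and N4 carry no formal charge.

Gas phase, electronic energies, barriers from the separated molecules; the geometries come from B3LYP-D3(BJ)/def2-SVP. This step's barrier is 17.3 kcal/mol at B3LYP-D3(BJ)/def2-SVP and 20.8 kcal/mol at ωB97M-V/def2-TZVP: it moves by +3.5 kcal/mol. Of its class 44 steps are computed alike: for them that move has a median of +3.5 kcal/mol, and eight of ten lie between +2.9 kcal/mol and +6.3 kcal/mol: this step lies inside that span. In eight of ten or more of these steps the class's median, added to the barrier at B3LYP-D3(BJ)/def2-SVP, gave the barrier at ωB97M-V/def2-TZVP to within 2.8 kcal/mol: on a next step of the class computed alike allow for that much. For this step the sum is 20.8 kcal/mol and the barrier at ωB97M-V/def2-TZVP 20.8 kcal/mol: 0.0 kcal/mol apart, within the allowance; with nothing added the two barriers lie 3.5 kcal/mol apart; this step is itself among the 44 steps counted.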